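We start at the reactant end of the path, with both molecules on the board just as drawn: `Clc1ccc([C:2]#[N+:8][S-:4])cc1.c1csc([CH:6]=[CH2:5])n1>>Clc1ccc([C:2]2=[N:8][S:4][C@H:6](c3nccs3)[CH2:5]2)cc1`. The step drawn here, read from left to right, is a 1,3-dipolar cycloaddition of a nitrile sulfide to an alkene.

Take the left side one molecule at a time. In `[S-:4][N+:8]#[C:2]c1ccc(Cl)cc1` the carbon C2 carries the benzene ring with its chlorine, and C2 is joined by a triple bond to N8. N8 holds the formal positive charge and is joined in turn to the terminal sulfur S4, which holds the formal negative charge. So the reacting chain runs C2, N8, S4, with a carbon at one end and a sulfur at the other. In `[CH2:5]=[CH:6]c1nccs1` the double bond joins C5, the methylene end, to C6, and C6 carries the five-membered ring with its own sulfur and nitrogen.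

Now the right side, `Clc1ccc([C:2]2=[N:8][S:4][C@H:6](c3nccs3)[CH2:5]2)cc1`. This molecule holds a new five-membered ring. Let us walk around it with a marker: C2, N8, S4, C6, C5, and back to C2. Two bonds form, C2-C5 and S4-C6. C5-C6 drops to a single bond. C2-N8 is drawn as a double bond on this side, and neither formal charge appears here. C6 now carries the sulfur S4 as well as its ring substituent, and C2 keeps the chlorinated benzene ring.

That leaves us with questions for the calculation. Where along the path does the transition state lie, and how high is it? And do C2-C5 and S4-C6 change together or one after the other?

We agree on terms before we mark any heights. For the energies, unless something else is named, an energy here is an electronic energy at B3LYP-D3(BJ)/def2-SVP in the gas phase, and a barrier is counted from the complex of the two partners. For the bonds, bond orders are Wiberg bond orders in the IAO basis.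

Our eyes go to the two gaps that the new bonds have to span, one between the carbons C2 and C5, the other between the sulfur S4 and the carbon C6. 1% into the stretch of the path in which the bonds change, the electronic energy at B3LYP-D3(BJ)/def2-SVP in the gas phase stands at 8.8 kcal/mol above the complex of the two partners; C2-C5 is 2.71 Å long (bond order 0.05), S4-C6 is 3.13 Å long (0.05).

Next we look for the top of the climb. The transition state comes at 32% of the stretch of the path in which the bonds change. Judged by how far the bond changes have come, the transition state is early. How high is that top? The climb comes out as a 13.1 kcal/mol barrier in electronic energy above the complex of the two partners at B3LYP-D3(BJ)/def2-SVP in the gas phase. Beside it stands a 15.8 kcal/mol barrier in electronic energy above the complex of the two partners at ωB97M-V/def2-TZVP//B3LYP-D3(BJ)/def2-SVP in the gas phase.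

Now we draw the whole path as one line and ask what its shape is. The path runs in one stage. On that line we mark where each new bond stands. C2-C5 reaches half of its change at 43% of the stretch of the path in which the bonds change, and S4-C6 reaches half of its change at 56% of that stretch.

We move on to the close of the stretch and look at the same two distances once more. 99% into the stretch of the path in which the bonds change, the electronic energy at B3LYP-D3(BJ)/def2-SVP in the gas phase stands at 26.1 kcal/mol below the complex of the two partners; C2-C5 is 1.54 Å long (bond order 0.98), S4-C6 is 2.08 Å long (0.82). At 99% of that stretch the path is not yet at its end: the energy there lies 5.7 kcal/mol above the minimum at the product end of the path. The calculation gives a reaction energy of -31.8 kcal/mol in electronic energy between the minima at the two ends of the path at B3LYP-D3(BJ)/def2-SVP in the gas phase. With the geometries unchanged, a better level, ωB97M-V/def2-TZVP, gives this step a reaction energy of -42.7 kcal/mol.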